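`N#CC[N:5]=[N+:8]=[N-:2].O=C(C(F)(F)F)[CH:4]=[CH2:6]`

Five atoms make up the ring in which the bonds change at the saddle point: N5, N8 and N2 of the azide `N#CC[N:5]=[N+:8]=[N-:2]`, and C4 and C6 of the enone `O=C(C(F)(F)F)[CH:4]=[CH2:6]`. In this transition state, the enone's carbonyl group is s-trans to the reacting C4-C6 double bond.

What do the drawn structures demand? N5 carries the cyanomethyl group, and N2 is the free end of the azide. C4 carries the trifluoroacetyl group, and C6 is the methylene end of the alkene. N5-C4 forms and N2-C6 forms, and that closes the product `N#CC[N:5]1[N:8]=[N:2][CH2:6][C@H:4]1C(=O)C(F)(F)F`. C4-C6 drops to a single bond, and N5-N8 drops to a single bond as well.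

Where do the structures come from? The saddle point and the minima on both sides of it were optimised at B3LYP-D3(BJ)/def2-SVP in the gas phase; every other level named below is a single point on those structures.

How high is the barrier at the level of the optimisation? A convention comes before any energy: what follows is electronic energy at B3LYP-D3(BJ)/def2-SVP in the gas phase wherever nothing else is named, with each barrier counted from the separated molecules. The two molecules then meet a barrier in electronic energy above the separated molecules at B3LYP-D3(BJ)/def2-SVP in the gas phase that comes to 10.2 kcal/mol.

What does the same step cost with other descriptions? Without the dispersion term, the calculation finds a barrier in electronic energy above the separated molecules at B3LYP/def2-SVP//B3LYP-D3(BJ)/def2-SVP in the gas phase that comes to 17.8 kcal/mol. With the other basis set, the result is a barrier in electronic energy above the separated molecules at B3LYP-D3(BJ)/6-31G(d)//B3LYP-D3(BJ)/def2-SVP in the gas phase that comes to 8.6 kcal/mol. Next comes a barrier in electronic energy above the separated molecules at M06-2X/6-311+G(d,p)//B3LYP-D3(BJ)/def2-SVP in the gas phase that comes to 15.7 kcal/mol. Then there is a barrier in electronic energy above the separated molecules at ωB97X-D/def2-SVP//B3LYP-D3(BJ)/def2-SVP in the gas phase that comes to 14.8 kcal/mol. The remaining level yields a barrier in electronic energy above the separated molecules at ωB97M-V/def2-TZVP//B3LYP-D3(BJ)/def2-SVP in the gas phase that comes to 17.6 kcal/mol.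

What does ring closure give back? At the level of the optimisation the step has a -27.5 kcal/mol reaction energy in electronic energy between the separate, relaxed molecules of the two sides at B3LYP-D3(BJ)/def2-SVP in the gas phase. The second level has a -20.2 kcal/mol reaction energy in electronic energy between the separate, relaxed molecules of the two sides at B3LYP/def2-SVP//B3LYP-D3(BJ)/def2-SVP in the gas phase, and the third has a -29.2 kcal/mol reaction energy in electronic energy between the separate, relaxed molecules of the two sides at B3LYP-D3(BJ)/6-31G(d)//B3LYP-D3(BJ)/def2-SVP in the gas phase. After these stands a -30.5 kcal/mol reaction energy in electronic energy between the separate, relaxed molecules of the two sides at M06-2X/6-311+G(d,p)//B3LYP-D3(BJ)/def2-SVP in the gas phase. The two others are a -33.9 kcal/mol reaction energy in electronic energy between the separate, relaxed molecules of the two sides at ωB97X-D/def2-SVP//B3LYP-D3(BJ)/def2-SVP in the gas phase and a -29.3 kcal/mol reaction energy in electronic energy between the separate, relaxed molecules of the two sides at ωB97M-V/def2-TZVP//B3LYP-D3(BJ)/def2-SVP in the gas phase.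

How does each barrier stand against that of the optimisation level? In electronic energy in the gas phase, the change from B3LYP-D3(BJ)/def2-SVP to B3LYP/def2-SVP//B3LYP-D3(BJ)/def2-SVP raises the barrier, counted from the separated molecules, by 7.6 kcal/mol. In electronic energy in the gas phase, the change from B3LYP-D3(BJ)/def2-SVP to B3LYP-D3(BJ)/6-31G(d)//B3LYP-D3(BJ)/def2-SVP lowers the barrier, counted from the separated molecules, by 1.6 kcal/mol. In electronic energy in the gas phase, the change from B3LYP-D3(BJ)/def2-SVP to M06-2X/6-311+G(d,p)//B3LYP-D3(BJ)/def2-SVP raises the barrier, counted from the separated molecules, by 5.5 kcal/mol. In electronic energy in the gas phase, the change from B3LYP-D3(BJ)/def2-SVP to ωB97X-D/def2-SVP//B3LYP-D3(BJ)/def2-SVP raises the barrier, counted from the separated molecules, by 4.6 kcal/mol. In electronic energy in the gas phase, the change from B3LYP-D3(BJ)/def2-SVP to ωB97M-V/def2-TZVP//B3LYP-D3(BJ)/def2-SVP raises the barrier, counted from the separated molecules, by 7.4 kcal/mol.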